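`COc1ccc([C:3]2=[C:9](C)[CH2:2][S@@:8](=O)[O:6][CH2:5]2)cc1`

Let us start with what hangs on the ring, and put it up on the board. C3 carries a methoxyphenyl group, C9 carries a methyl group, and the ring double bond joins C3 to C9. C2 and C5 are both methylene carbons. C2 is bonded to C9 and to S8; C5 is bonded to C3 and to O6. S8 and O6 are bonded to each other, and S8 carries a second oxygen as well. Going round, C3, C9, C2, S8, O6 and C5 make a ring of six atoms. The methoxyphenyl group stands next to the carbon-oxygen end of the ring, the methyl group next to the carbon-sulfur end.

Here is the step as we draw it: `COc1ccc([C:3]2=[C:9](C)[CH2:2][S@@:8](=O)[O:6][CH2:5]2)cc1>>COc1ccc([C:3]([C:9](C)=[CH2:2])=[CH2:5])cc1.O=[S:8]=[O:6]`.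

As drawn, from left to right, this step is a retro-hetero-Diels-Alder loss of sulfur dioxide from a sultine to a diene.

Reading across the arrow, two bonds break, C2-S8 and C5-O6. C2-C9 rises to a double bond. C3-C5 rises to a double bond. C9-C3 drops to a single bond. O6-S8 rises to a double bond, and S8 leaves with both of its oxygens as sulfur dioxide. On the other side, C2, C9, C3 and C5 remain as a chain of four carbons, with the methyl group still on C9 and the methoxyphenyl group still on C3.

Two things stay open on our board: where the saddle point comes on the way, and how the two breaking bonds keep time with each other.

We fix our terms now: by bond order is meant the Wiberg bond order in the IAO basis, by charge the IAO charge. As for energies, unless something else is named, an energy here is an electronic energy at B3LYP-D3(BJ)/def2-SVP in the gas phase, and a barrier is counted from the minimum at the reactant end of the path. This step's numbers are for its exo transition state, which lies above the endo one.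

Let us keep our eyes on C2-S8 and C5-O6, the two bonds that break. At 2% of the stretch of the path in which the bonds change the electronic energy at B3LYP-D3(BJ)/def2-SVP in the gas phase is 4.4 kcal/mol above the minimum at the reactant end of the path, with C2-S8 at 2.01 Å (bond order 0.74), C5-O6 at 1.46 Å (0.90).

Where does the transition state lie? The transition state comes at 40% of the stretch of the path in which the bonds change. And how far have the bond changes come at that point? Judged by how far the bond changes have come at the transition state, 54% on average (under 40% early, over 60% late), the transition state is central; the per cent of the stretch says where it lies on the way, which is another measure.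

How high does that point stand? The climb comes out as a barrier of 19.5 kcal/mol in electronic energy above the minimum at the reactant end of the path at B3LYP-D3(BJ)/def2-SVP in the gas phase. Beside it we write a barrier of 24.9 kcal/mol in electronic energy above the minimum at the reactant end of the path at ωB97M-V/def2-TZVP//B3LYP-D3(BJ)/def2-SVP in the gas phase.

Along the path the bonds change in one stage. And do the two breaking bonds change together or one after the other? Along the path C5-O6 and C2-S8 change together.

We return to C2-S8 and C5-O6 on the far side of the saddle point. At 73% of the stretch of the path in which the bonds change the electronic energy at B3LYP-D3(BJ)/def2-SVP in the gas phase is 13.5 kcal/mol above the minimum at the reactant end of the path, with C2-S8 at 2.58 Å (bond order 0.17), C5-O6 at 2.42 Å (0.09).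

The point at 73% of that stretch is not the path's end: its energy stands 6.6 kcal/mol above the minimum at the product end of the path. The calculation gives a reaction energy in electronic energy between the minima at the two ends of the path at B3LYP-D3(BJ)/def2-SVP in the gas phase that comes to 6.9 kcal/mol.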